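Which groups sit on or next to the reacting atoms in `N#CC[C:3]1=[CH:7][CH2:8][N:6]=[N:4][C@H:9]1c1ccccc1>>N#CC/[C:3]([CH:7]=[CH2:8])=[CH:9]\c1ccccc1.[N:6]#[N:4]`? As drawn, from left to right, this step is a retro-Diels-Alder loss of dinitrogen from a 3,6-dihydropyridazine to a diene.

C9 carries a phenyl group and one hydrogen and is the stereocentre of `N#CC[C:3]1=[CH:7][CH2:8][N:6]=[N:4][C@H:9]1c1ccccc1`. Its neighbour in the ring, C3, bears a cyanomethyl group. C8 is a methylene carbon with two hydrogens, and its neighbour in the ring, C7, carries one hydrogen. N4 is bonded to C9 and N6 to C8, and neither nitrogen carries a hydrogen.

What kind of ring holds these atoms? Six atoms make it up, four carbons and two nitrogens, and it has two double bonds, C7-C3 and N4-N6.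

Which bonds break? C8-N6 and C9-N4 break, the two bonds that tie the nitrogens to the carbons. N4 and N6 then stand alone as `[N:6]#[N:4]`, where N4-N6 rises to a triple bond.

What becomes of the four ring carbons? C8-C7 rises to a double bond, C3-C9 rises to a double bond, and C7-C3 drops to a single bond. The ring is gone, and the open chain `[CH2:8]=[CH:7]/[C:3](=[CH:9]/c1ccccc1)CC#N` ends at C8 in a methylene group and at C9 in a carbon that bears the phenyl group and one hydrogen. C9 is no stereocentre there.

No structure was relaxed in a solvent model: each such model acts on the gas-phase geometries as they are; the barriers told here are electronic energies, all at B3LYP-D3(BJ)/def2-SVP; the zero of every barrier is the reactant at its lowest located minimum.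

In the gas phase this step's barrier is 8.5 kcal/mol; in a conductor-like polarizable continuum model of toluene it is 9.2 kcal/mol: the change of medium shifts the barrier by +0.7 kcal/mol.

Looking at all 345 counted steps of this class, a median shift of +1.0 kcal/mol is found, and a span of +0.5 kcal/mol to +1.2 kcal/mol for eight of ten; this step is one of the counted; it lies within that span.

If a further step of this class is in question, the barrier in the gas phase plus 1.0 kcal/mol serves as the estimate of the one in the conductor-like model of toluene, in most cases within 0.5 kcal/mol, the farthest that the span runs from its median; no error of a continuum model is in that margin, only the spread of the shift.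

On the present step 8.5 kcal/mol plus 1.0 kcal/mol comes out at 9.5 kcal/mol; in the conductor-like model of toluene the calculation finds 9.2 kcal/mol; the gap, 0.3 kcal/mol, lies inside the margin; had nothing been added, 0.7 kcal/mol would lie between the two.

How often such an estimate holds was counted on some computed cases of the class; for further cases it may hold less often.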